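Two bonds have to break in `C[C@H:8]1[CH:1]=[C:4](c2ccc(Cl)cc2)[CH2:5][C:9](=O)[O:2]1>>C/[CH:8]=[CH:1]/[C:4](c1ccc(Cl)cc1)=[CH2:5].O=[C:9]=[O:2]`: C5-C9, which ties the ring methylene carbon to the carbonyl carbon, and C8-O2, which ties the ring oxygen to the carbon bearing the methyl group. No new bond has to be made between atoms that start apart. C5-C4 rises to a double bond, C1-C8 rises to a double bond and O2-C9 rises to a double bond, while C4-C1 drops to a single bond. As drawn, from left to right, this step is a retro-hetero-Diels-Alder loss of carbon dioxide from a 3,6-dihydro-2-pyranone to a diene. The reactant `C[C@H:8]1[CH:1]=[C:4](c2ccc(Cl)cc2)[CH2:5][C:9](=O)[O:2]1` is a six-membered ring holding one ring oxygen, and it comes apart into two molecules, the diene `[CH2:5]=[C:4](/[CH:1]=[CH:8]/C)c1ccc(Cl)cc1`, which keeps the chlorophenyl group on C4, and carbon dioxide `O=C=O`.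

What does this reorganisation cost? One saddle point has one geometry, but how many numbers can its barrier take, and how wide is their spread when the geometry stays put and only the evaluation of the energy is exchanged? A number needs a convention first: barriers are counted from the reactant at its lowest located minimum; unless something else is named they are given in electronic energy, in the gas phase, at ωB97M-V/def2-TZVP//B3LYP-D3(BJ)/def2-SVP. For this step the calculation arrives at a barrier in electronic energy above the reactant at its lowest located minimum at ωB97M-V/def2-TZVP//B3LYP-D3(BJ)/def2-SVP in the gas phase that comes to 37.7 kcal/mol.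

Now the structures stay as they are and only the evaluation of the energy is exchanged. The barrier in electronic energy above the reactant at its lowest located minimum in the gas phase, always with the saddle point and the minima on both sides as optimised at B3LYP-D3(BJ)/def2-SVP, comes to 32.0 kcal/mol at B3LYP-D3(BJ)/def2-SVP, 32.0 kcal/mol at B3LYP/6-31G(d), 39.4 kcal/mol at M06-2X/def2-TZVP, 36.9 kcal/mol at PBE0-D3(BJ)/def2-SVP and 37.7 kcal/mol at ωB97M-V/def2-TZVP. Each value can then be set against the one from the method that supplied the geometries. In the first comparison, in electronic energy in the gas phase, the change from B3LYP-D3(BJ)/def2-SVP to B3LYP/6-31G(d)//B3LYP-D3(BJ)/def2-SVP moves the barrier, counted from the reactant at its lowest located minimum, by 0.0 kcal/mol, which counts as about the same. In the second, in electronic energy in the gas phase, the change from B3LYP-D3(BJ)/def2-SVP to M06-2X/def2-TZVP//B3LYP-D3(BJ)/def2-SVP raises the barrier, counted from the reactant at its lowest located minimum, by 7.3 kcal/mol. In the third, in electronic energy in the gas phase, the change from B3LYP-D3(BJ)/def2-SVP to PBE0-D3(BJ)/def2-SVP//B3LYP-D3(BJ)/def2-SVP raises the barrier, counted from the reactant at its lowest located minimum, by 4.9 kcal/mol.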